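Which groups sit on or next to the reacting atoms of `C[C@@H:5]1[C:7](c2ccc(Br)cc2)=[CH:4][CH2:3][S:1]1(=O)=O>>C/[CH:5]=[C:7](/c1ccc(Br)cc1)[CH:4]=[CH2:3].O=[S:1]=O`? S1 carries two oxygens, each drawn with a double bond, and is bonded to C3 and C5. C3 is a methylene carbon. C5 bears a methyl group and one hydrogen. Its neighbour C7 bears a bromophenyl group, with the bromine para to the point of attachment, and C4, between C7 and C3, bears one hydrogen.

The step drawn here, read from left to right, is a cheletropic loss of sulfur dioxide from a 3-sulfolene to a diene.

What is the molecule on the left? The reactant `C[C@@H:5]1[C:7](c2ccc(Br)cc2)=[CH:4][CH2:3][S:1]1(=O)=O` is a five-membered ring of one sulfur and four carbons. Its one ring double bond is C7-C4. C5 has four different partners, the methyl group, the hydrogen, S1 and C7, and is drawn as a stereocentre.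

What stands on the right? There are two separate molecules. One is `O=[S:1]=O`, made of S1 and its two oxygens. The other is the open-chain diene `[CH2:3]=[CH:4]/[C:7](=[CH:5]\C)c1ccc(Br)cc1`, whose carbon chain runs C3, C4, C7, C5, with C3 as a methylene end and the methyl group on C5.

Which bonds are gone, and which are new? C5-S1 and C3-S1 break, and S1 ends up bonded to its two oxygens alone. No two atoms that are unbonded on the left are joined on the right. C5-C7 rises to a double bond, C4-C3 rises to a double bond, and C7-C4 drops to a single bond.

What becomes of the stereocentre at C5? It is gone in the diene, where the C5-C7 double bond is drawn with the methyl group and the bromophenyl group on opposite sides.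

Both levels are run on one set of geometries, from B3LYP-D3(BJ)/def2-SVP; reaction energies are differences between the separate, relaxed molecules of the two sides; the energies are electronic, in the gas phase.

This step's reaction energy is 11.6 kcal/mol at B3LYP-D3(BJ)/def2-SVP and 15.3 kcal/mol at B3LYP-D3(BJ)/def2-TZVP: the reaction energy shifts by +3.7 kcal/mol.

Over 493 counted steps of this class, the median shift is +4.1 kcal/mol, with eight of ten between +2.3 kcal/mol and +5.6 kcal/mol; this step, one of those counted, lies inside that span.

With a further step of this class in hand, the reaction energy at B3LYP-D3(BJ)/def2-TZVP is estimated as the one at B3LYP-D3(BJ)/def2-SVP plus 4.1 kcal/mol, usually to within 1.8 kcal/mol, that span's farthest reach from its median; what the margin covers is the shift's spread among the counted steps, not the error of either level.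

On this step: 11.6 kcal/mol plus 4.1 kcal/mol gives 15.7 kcal/mol; the calculation at B3LYP-D3(BJ)/def2-TZVP has 15.3 kcal/mol; the difference, 0.4 kcal/mol, is inside the margin.

How often such an estimate holds was counted on some computed cases of the class; for further cases it may hold less often.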